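The reaction as drawn is `C([CH:6]=[CH2:8])N(C(=O)NN)c1[c:7]sc(Cc2c(cccc2Cl)Cl)n1>>N1(c2[c:7](sc(Cc3c(cccc3Cl)Cl)n2)[C@@H:6]([CH2:8])C1)C(NN)=O`. C7 is a thiazole ring carbon, bonded to the sulfur and to the ring carbon that bears the outer nitrogen, and it carries the unpaired electron. That nitrogen holds an allyl group, with C6 as its inner carbon and C8 as its outer one, and also a carbonyl group with two more nitrogens behind it. The step is a closure of a five-membered ring by an aryl radical on an allyl group. C6-C7 is the one bond that forms, C8-C6 drops to a single bond, and the unpaired electron of the product sits on C8.

The forecaster reasoned that a ring radical of this kind should be very reactive and should add with a small intrinsic barrier. It thought the five-membered thiazole would splay its outward bonds apart. The forecaster argued that the short link would have to stretch to bring C6 within reach, and that this should raise the barrier. The carbonyl group on the nitrogen was expected to restrict rotation and add a little more. The forecaster expected the forming bond to stay long at the transition state, yet the demands of the tether should pull it in a little.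

The allyl double bond comes in with C8-C6 at 1.32 Å at the start of the path. The saddle point shows C6-C7 at 2.43 Å in the transition structure, alongside C8-C6 at 1.34 Å in the transition structure. On the forming bond, the forecast of 2.27 Å for C6-C7 is 0.16 Å shorter than the calculated value. The closed ring shows a C6-C7 distance of 1.51 Å at the product end and C8-C6 at 1.48 Å at the end of the path.

How high is the climb? The energies and coordinates were taken from a neural network potential, OrbMol v2. Gas-phase electronic energy is meant, measured from the path's first minimum. The step faces a 6.6 kcal/mol barrier. The blind forecast of 9.0 kcal/mol for the barrier lies 2.4 kcal/mol over the calculated value. The ring closure comes with a reaction energy of -29.0 kcal/mol between the minima at either end. The path began from one initial conformer. The potential approximates ωB97M-V in def2-TZVPD.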